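`COC(=O)[CH:8]=[N+:2]=[N-:6].CCN=[C:9]=[S:3]`

How do these two molecules join into a ring, and how high is the climb?

Begin with the ring of five atoms: C8, N2, N6, C9 and S3. The bonds we follow lie on it. Here is the step as drawn: `COC(=O)[CH:8]=[N+:2]=[N-:6].CCN=[C:9]=[S:3]>>CC/N=[C:9]1/[N:6]=[N:2][C@H:8](C(=O)OC)[S:3]1`. Of the two molecules, partner A is `COC(=O)[CH:8]=[N+:2]=[N-:6]`, which bears N2, N6 and C8, and partner B is `CCN=[C:9]=[S:3]`, which bears S3 and C9. The step drawn here, read from left to right, is a 1,3-dipolar cycloaddition of a diazo compound to an isothiocyanate. This way round at the carbon-sulfur double bond is one of several ways in which these two partners could add: at either double bond of the isothiocyanate group, and either way round at each; calculation alone does not settle which way such partners take in an experiment.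

Read the drawing atom by atom. On partner A, C8 carries a hydrogen and the ester group, and it is joined to N2, which is joined to N6 at the end of the chain. On partner B, C9 is bonded to S3 and to the nitrogen that carries the ethyl group. Two bonds form: C8-S3 closes one side of the ring, and N6-C9 closes the other. C8-N2 drops to a single bond, and S3-C9 drops to a single bond.

That leaves two questions open. Does the path pass through an intermediate, or does it run straight across one saddle point? How long are the new bonds at that saddle point?

The path has a single stage, and its saddle point has a single imaginary frequency of 463i cm-1. The saddle point shows 2.45 Å for C8-S3 and 1.98 Å for N6-C9 at the transition state. The finished ring has a C8-S3 distance of 1.83 Å at the product end of the path and an N6-C9 distance of 1.46 Å.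

The charges are IAO charges and the bond orders are of Wiberg's kind, in the IAO basis, at B3LYP-D3(BJ)/def2-SVP. Which of the two new bonds has come further? On the one side, C8-S3 has made 38% of its change in bond order at the transition state, and on the other, N6-C9 has made 42% of its change in bond order. At the transition state, N6-C9 and C8-S3 are about equally far along. On average the two forming bonds stand at 40% of their change in bond order at the transition state, and this is an early transition state. The bonds that the partners bring have a bond order of 1.31 for C8-N2 at the transition state, a bond order of 1.45 for S3-C9 and a bond order of 2.19 for N2-N6.

How high is the climb? The level is B3LYP-D3(BJ)/def2-TZVP//B3LYP-D3(BJ)/def2-SVP in the gas phase, the energies are given in electronic energy and a barrier is counted from the complex of the two partners, unless something else is named. The calculation gives a 36.0 kcal/mol barrier at B3LYP-D3(BJ)/def2-TZVP//B3LYP-D3(BJ)/def2-SVP in the gas phase, in electronic energy, above the complex of the two partners.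

Which partner's HOMO faces the nearer LUMO? The gap from the HOMO of partner B to the LUMO of partner A at B3LYP-D3(BJ)/def2-SVP, 4.5 eV, is smaller than the gap from the HOMO of partner A to the LUMO of partner B at B3LYP-D3(BJ)/def2-SVP, 6.8 eV.

What does it cost to bend each partner into shape? The electronic distortion energy of partner B at B3LYP-D3(BJ)/def2-SVP in the gas phase, 21.0 kcal/mol, is smaller than that of partner A, 23.7 kcal/mol. Against this stands an electronic interaction energy of -15.9 kcal/mol between the two distorted partners at the transition state at B3LYP-D3(BJ)/def2-SVP in the gas phase.

Where does the step end? The step ends with a 6.4 kcal/mol reaction energy at B3LYP-D3(BJ)/def2-TZVP//B3LYP-D3(BJ)/def2-SVP in the gas phase, in electronic energy, between the minima at the two ends of the path. On the same geometries the more reliable ωB97M-V/def2-TZVP gives this step a reaction energy of -2.0 kcal/mol. Whether the step is uphill or downhill therefore depends on the level.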